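`Clc1ccc(CC[S@H+:8][SiH2-:1])cc1`

The task is to follow the hydrogen H8 from S8 to Si1 along the reaction path, and to state where the transition state lies and how high the barrier is.

At the reactant end, S8 carries three bonds: one to H8, one to Si1 and one to the methylene end of a two-carbon chain, which leads on to a benzene ring with a chlorine atom para to that chain. S8 bears a formal positive charge. Si1 bears a formal negative charge and holds two hydrogens in addition to its bond to S8.

The reaction as drawn is `Clc1ccc(CC[S@H+:8][SiH2-:1])cc1>>Clc1ccc(CC[S:8][SiH3:1])cc1`. The step drawn here, read from left to right, is a shift of a hydrogen from sulfur to silicon in the Lewis adduct of a silylene with a single thiol molecule, the second half of the insertion into the S-H bond, computed in the gas phase.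

On the right of the arrow, S8 has two bonds, to Si1 and to the chain, and Si1 holds three hydrogens, the former H8 among them. Neither atom bears a formal charge there, and the chain and the chlorinated ring are drawn alike on both sides. Two changes of bonding can be read off the drawing: Si1-H8 forms and S8-H8 breaks. Si1 and S8 are joined on both sides of the arrow. H8 is the one atom that changes its partner, so it is the atom to follow.

Unless something else is named, barriers are counted from the minimum at the reactant end of the path and given in electronic energy, in the gas phase, at B3LYP-D3(BJ)/def2-SVP. By bond order is meant the Wiberg bond order in the IAO basis. The path runs in one stage.

On the climb the bonds to look at are those of H8 to S8 and to Si1, and 27% into the stretch of the path in which the bonds change, the electronic energy at B3LYP-D3(BJ)/def2-SVP in the gas phase stands at 10.5 kcal/mol above the minimum at the reactant end of the path; Si1-H8 is 1.98 Å long (bond order 0.18), S8-H8 is 1.40 Å long (0.78).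

Where does the transition state lie on this stretch? The transition state is reached at 63% of the stretch of the path in which the bonds change, and judged by how far the bond changes have come, the transition state is late.

How high does the path stand there? The calculation gives a barrier of 13.5 kcal/mol at B3LYP-D3(BJ)/def2-SVP in the gas phase, in electronic energy, above the minimum at the reactant end of the path, alongside a barrier of 18.0 kcal/mol at ωB97M-V/def2-TZVP//B3LYP-D3(BJ)/def2-SVP in the gas phase, in electronic energy, above the minimum at the reactant end of the path.

Beyond the transition state, the bonds of H8 to S8 and to Si1 are read once more, and 76% into the stretch of the path in which the bonds change, the electronic energy at B3LYP-D3(BJ)/def2-SVP in the gas phase stands at 12.6 kcal/mol above the minimum at the reactant end of the path; Si1-H8 is 1.57 Å long (bond order 0.70), S8-H8 is 1.80 Å long (0.27).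

From the point at 76% of that stretch the energy has 59.1 kcal/mol yet to fall to the minimum at the product end of the path. The step as a whole carries a -46.5 kcal/mol reaction energy at B3LYP-D3(BJ)/def2-SVP in the gas phase, in electronic energy, between the minima at the two ends of the path.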